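The forecaster thought first about the boron atom and the allyl chain that carries it. The two structures are drawn as `Fc1cc(F)cc(/[CH:2]=[CH:3]/[CH2:4][B:9]2OCCO2)c1>>Fc1cc(F)cc([C@@H:2]([CH:3]=[CH2:4])[B:9]2OCCO2)c1`. As drawn, from left to right, this step is a 1,3-borotropic shift of an allylboron compound. On the left, B9 is bonded to C4, the methylene end of the chain, and the double bond joins C2 and C3, with the aromatic ring on C2. On the right, B9 is bonded to C2, which still carries that ring, and the double bond joins C3 and C4. On both sides the boron atom belongs to a five-membered ring with two oxygen atoms. The aromatic ring carries two fluorine atoms, each meta to the chain. Reading the two sides against each other, B9-C2 forms and B9-C4 breaks, while C3-C2 drops to a single bond and C4-C3 rises to a double bond.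

The forecaster reasoned that boron would bridge both ends of the allyl unit through its empty p orbital. It pictured a cyclic transition state with the allyl carbons partly delocalized. The forecaster argued that the ring oxygens should donate into boron and blunt its Lewis acidity, which should raise the barrier. The forecaster judged that the aromatic ring should stabilize the allyl-like character of the transition state. Boron would sit roughly equidistant from C2 and C4. The forecaster reasoned that the cyclic geometry should keep the two distances fairly similar, with the forming B9-C2 the shorter of them. The forecaster guessed a value for the barrier and a value for each distance. It concluded that the transition state would be central.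

The calculation locates a saddle point with a single imaginary frequency of 454i cm-1. The path has a single stage. Now the height of the climb. The level is ωB97M-V/def2-TZVP//B3LYP-D3(BJ)/def2-SVP in the gas phase and the energies are given in electronic energy, unless something else is named; a barrier is counted from the reactant at its lowest located minimum. On the geometries optimised at B3LYP-D3(BJ)/def2-SVP, the saddle point's and those of the minima on both sides, the barrier in electronic energy above the reactant at its lowest located minimum in the gas phase comes to 41.9 kcal/mol at B3LYP-D3(BJ)/def2-SVP, 43.0 kcal/mol at B3LYP-D3(BJ)/6-31G(d), 38.9 kcal/mol at M06-2X/def2-TZVP, 39.7 kcal/mol at ωB97X-D/def2-SVP and 40.5 kcal/mol at ωB97M-V/def2-TZVP. The blind forecast of 32.0 kcal/mol for the barrier in electronic energy above the reactant at its lowest located minimum at ωB97M-V/def2-TZVP//B3LYP-D3(BJ)/def2-SVP in the gas phase lies 8.5 kcal/mol under the calculated value. For the two sides of the step, the calculation has a reaction energy in electronic energy between the separate, relaxed molecules of the two sides at ωB97M-V/def2-TZVP//B3LYP-D3(BJ)/def2-SVP in the gas phase that comes to 4.4 kcal/mol.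

The distances come next. The reactant holds B9-C4 measuring 1.58 Å at the reactant end of the path, and the product holds B9-C2 measuring 1.58 Å at the product end of the path. At the saddle point the optimised structure has B9-C2 measuring 1.84 Å at the transition state. The forecast of 2.05 Å for B9-C2 is 0.21 Å longer than the calculated value. The same structure has B9-C4 measuring 1.92 Å. The forecast of 2.15 Å for B9-C4 is 0.23 Å longer than the calculated value.

What of the electrons along the chain? Charges are IAO charges and bond orders are Wiberg bond orders in the IAO basis, at B3LYP-D3(BJ)/def2-SVP. The reactant has B9 with a charge of 0.50 e at the reactant end of the path, C4 with a charge of -0.40 e and C2 with a charge of -0.16 e. The saddle point has B9 with a charge of 0.50 e at the transition state, C4 with a charge of -0.34 e and C2 with a charge of -0.22 e.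

How far have the bonds come at that point? The two bonds to boron show B9-C2 with a bond order of 0.48 and B9-C4 with a bond order of 0.43. Within the chain the computed structure shows C4-C3 with a bond order of 1.33 and C3-C2 with a bond order of 1.19. B9-C2 has covered 52% of the way to its product bond order, and B9-C4 has covered 56% of the way to its product bond order. The two forming and breaking bonds have made 54% of their change in bond order on average. The motion across the saddle point divides as follows: B9-C2 makes up 45% of the stretching of the two forming and breaking bonds in the imaginary mode, and B9-C4 makes up 55% of the stretching of the two forming and breaking bonds in the imaginary mode. The two bonds to boron give a synchronicity of 0.96 at the transition state. The blind forecast that the transition state would be central holds: the saddle point is central.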